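`Clc1cccc(/[N:1]=[CH:4]/[CH:5]=[CH:8]\[CH3:3])c1`

H3-N1 has to form and H3-C3 has to break in `Clc1cccc(/[N:1]=[CH:4]/[CH:5]=[CH:8]\[CH3:3])c1>>Clc1cccc([NH:1]/[CH:4]=[CH:5]\[CH:8]=[CH2:3])c1`. As drawn, from left to right, this step is a [1,5] sigmatropic shift of hydrogen from a methyl group, cis to the imine carbon and facing the lone pair of nitrogen, to the nitrogen of a 1-azadiene, giving a dienamine. Start with the reactant: a benzene ring with a chlorine meta to the ring carbon that holds N1. N1 bears that ring and a double bond to C4, and no hydrogen. C4, C5 and C8 each carry one hydrogen; C4 is bonded singly to C5, C5 doubly to C8, and C8 singly to C3. C3 is the methyl carbon, with three hydrogens, and H3 is one of them. The chain from N1 through C4, C5 and C8 to C3 has five heavy atoms, and H3 passes from one end of it to the other. In the drawing, C3-C8 rises to a double bond and C5-C4 rises to a double bond, while C8-C5 drops to a single bond and C4-N1 drops to a single bond. The product is new at both ends: N1 now bears the former H3 beside the ring and C4, and C3 is a methylene end with two hydrogens. Across the new C5-C4 double bond, N1 and C8 stand cis as drawn. The two barriers are taken from the reactant at its lowest located minimum; one level serves throughout, B3LYP-D3(BJ)/def2-SVP, for geometries and harmonic frequencies too; free energies are for an ideal gas at 1 atm, 298.15 K; in this class one molecule passes through the saddle point. A Gibbs free energy of activation adds to the electronic barrier the changes in zero-point energy, thermal enthalpy and, times minus the temperature, entropy. A barrier of 24.7 kcal/mol in free energy stands beside this step's electronic barrier of 26.3 kcal/mol: the correction is -1.6 kcal/mol. In the 193 steps counted for this class the median correction is -1.8 kcal/mol, four in five from -2.2 kcal/mol to -1.2 kcal/mol; this step's correction lies inside that range. For a further step of the class: its electronic barrier less 1.8 kcal/mol, margin 0.6 kcal/mol: enough in at least four of five counted steps. For this step the median correction gives 24.5 kcal/mol, the computed barrier 24.7 kcal/mol: a gap of 0.2 kcal/mol, inside the margin.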